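`Clc1ccccc1-[c:2]1nc[cH:4][n:6][n:5]1.CS[C:3]#[CH:9]`

I look at the groups on the reacting atoms before anything else. The triazine ring has six atoms, three of them nitrogen. C2 carries a phenyl ring with a chlorine on the carbon next to the link, and its ring neighbours are N5 and the unlabelled nitrogen. C4 carries a hydrogen, and its ring neighbours are N6 and an unlabelled ring carbon that also carries a hydrogen. N5 and N6 are bonded to each other, which puts the two nitrogens side by side between C2 and C4. The partner is a small alkyne: C3 carries a methylthio group, with sulfur attached straight to the triple bond, and C9 carries a hydrogen. The two ends of the triple bond carry different groups, and so do C2 and C4.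

The step as drawn: `Clc1ccccc1-[c:2]1nc[cH:4][n:6][n:5]1.CS[C:3]#[CH:9]>>CS[c:3]1[cH:4]cn[c:2](-c2ccccc2Cl)[cH:9]1.[N:6]#[N:5]`

Reading across, C2-C9 and C4-C3 form, while C2-N5 and N6-C4 break. N5 and N6 leave as dinitrogen. The new ring keeps the unlabelled nitrogen, the chlorophenyl group stays on C2 and the methylthio group stays on C3, and C9 is bonded to both C2 and C3.

As drawn, from left to right, this step is a Diels-Alder reaction of a triazine or pyridazine with an alkyne in which dinitrogen leaves in the same kinetic step. From the saddle point the path followed at this level leads down to the aromatic ring and dinitrogen; at the bicyclic adduct's geometry, far below the saddle point, it crosses a nearly flat shelf, falling only a little, without stopping at a minimum: on this path cycloaddition and loss of dinitrogen are one step.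

For the path, what follows is electronic energy at B3LYP-D3(BJ)/def2-SVP in the gas phase, with each barrier counted from the complex of the two partners, wherever nothing else is named. By bond order is meant the Wiberg bond order in the IAO basis, by charge the IAO charge.

Where does the transition state lie? The transition state lies at 13% of the stretch of the path in which the bonds change. Look there at C2-C9 and C4-C3, the two new bonds, and at C2-N5 and N6-C4, the two that have to go. 13% of the way along the stretch of the path in which the bonds change, the electronic energy at B3LYP-D3(BJ)/def2-SVP in the gas phase lies 24.9 kcal/mol above the complex of the two partners; C2-C9 measures 2.19 Å (bond order 0.33), C4-C3 measures 2.14 Å (0.36), C2-N5 measures 1.39 Å (1.20), N6-C4 measures 1.38 Å (1.25). In the calculation the climb comes out as a 24.9 kcal/mol barrier at B3LYP-D3(BJ)/def2-SVP in the gas phase, in electronic energy, above the complex of the two partners. Beside it stands a 25.8 kcal/mol barrier at ωB97M-V/def2-TZVP//B3LYP-D3(BJ)/def2-SVP in the gas phase, in electronic energy, above the complex of the two partners.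

How far have the four bonds come at the transition state? Early or late is judged here by the bond orders: on average the four forming and breaking bonds have come 20% of their way at the transition state (early under 40%, late over 60%), which makes it early; the place on the way, in per cent of the stretch, is a second measure. How do the two new bonds compare there? C4-C3 and C2-C9 are about equally far along at the transition state. How do the two bonds that break compare there? At the transition state, N6-C4 and C2-N5 are about equally far along.

Do the bonds change together or one after the other? Along the path C4-C3 and C2-C9 change together. And the pair that breaks? Along the path N6-C4 and C2-N5 change together. How do the new bonds stand against the ones that break? Along the path C2-N5 lags behind C2-C9, and along the path C4-C3 changes before N6-C4. Where does each pair reach its midpoint? C2-C9 is half changed at 24% of the stretch of the path in which the bonds change, and C4-C3 is half changed at 22% of that stretch. C2-N5 is half changed at 75% of that stretch, and N6-C4 is half changed at 75% of that stretch. The path runs in two stages through a single transition state, with no minimum between them.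

Back to C2-N5 and N6-C4, with C2-C9 and C4-C3 beside them. 100% of the way along the stretch of the path in which the bonds change, the electronic energy at B3LYP-D3(BJ)/def2-SVP in the gas phase lies 62.5 kcal/mol below the complex of the two partners; C2-C9 measures 1.42 Å (bond order 1.32), C4-C3 measures 1.41 Å (1.31), C2-N5 measures 2.28 Å (0.09), N6-C4 measures 2.34 Å (0.09). At 100% of that stretch the path is not yet at its end: the energy there lies 35.3 kcal/mol above the minimum at the product end of the path. For the whole step the calculation gives a -97.8 kcal/mol reaction energy at B3LYP-D3(BJ)/def2-SVP in the gas phase, in electronic energy, between the minima at the two ends of the path.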